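`C[C:4](=[O:5])[N:6](C(F)(F)F)[Si:7](C)(C)C`

A methyl group sits on C4 and a trifluoromethyl group on N6 in the step `C[C:4](=[O:5])[N:6](C(F)(F)F)[Si:7](C)(C)C>>C/[C:4]([O:5][Si:7](C)(C)C)=[N:6]\C(F)(F)F`. As drawn, from left to right, this step is a 1,3-shift of a silyl group from nitrogen to oxygen.

What is the molecule on the left? It is an amide, `C[C:4](=[O:5])[N:6](C(F)(F)F)[Si:7](C)(C)C`, open-chain and uncharged. C4 is its carbonyl carbon, with a double bond to O5 and a single bond to N6. N6 has three partners: C4, the carbon of the trifluoromethyl group, and Si7. Si7 belongs to a trimethylsilyl group and carries three methyl groups. O5 has C4 as its one partner.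

What is the molecule on the right? It is a silyl imidate, `C/[C:4](=[N:6]\C(F)(F)F)[O:5][Si:7](C)(C)C`, also open-chain and uncharged, and an isomer of the amide. C4 has a double bond to N6 and a single bond to O5. O5 has two partners, C4 and Si7. N6 also has two, C4 and the carbon of the trifluoromethyl group.

Which bonds differ between the two sides? Si7-O5 is the new bond on the right, and Si7-N6 is gone: the silicon passes from N6 to O5. N6-C4 rises to a double bond. C4-O5 drops to a single bond.

Electronic energies in the gas phase are used throughout; reaction energies are differences between the reactant and the product, each at its lowest located minimum; one set of geometries, optimised at B3LYP-D3(BJ)/def2-SVP, serves both levels. This step's reaction energy is -4.4 kcal/mol at M06-2X/def2-TZVP and -4.1 kcal/mol at ωB97M-V/def2-TZVP: a shift of +0.3 kcal/mol. Over 198 counted steps of this class, the shift has its median at +0.9 kcal/mol; +0.5 kcal/mol to +1.4 kcal/mol holds eight of ten; among those counted, this step lies under that span. For a further step in this class, add 0.9 kcal/mol to the value at M06-2X/def2-TZVP, and the result estimates that step's reaction energy at ωB97M-V/def2-TZVP, usually to within 0.5 kcal/mol, that span's farthest reach from its median; it is the shift's spread that the margin measures: how near either level comes to the true value is another matter. Applied to this step, the rule turns -4.4 kcal/mol into -3.5 kcal/mol (plus 0.9 kcal/mol); the calculation at ωB97M-V/def2-TZVP has -4.1 kcal/mol, a gap of 0.6 kcal/mol, outside the margin.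

How often such an estimate holds was counted on some computed cases of the class; for further cases it may hold less often.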